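What stands on the reacting atoms? The step as drawn is `c1cc([C:7]([CH:5]=[C:9]=[O:10])=[O:4])ccn1.C[C:2]#[C:8]C>>C[c:2]1[o:4][c:7](-c2ccncc2)[cH:5][c:9](=[O:10])[c:8]1C`. C7 is a carbonyl carbon that carries O4 and the pyridine ring. C5 bears one hydrogen and links C7 to the ketene carbon C9, which carries O10. Each of the alkyne carbons C2 and C8 bears a methyl group. Two bonds must form, O4-C2 and C9-C8. The product holds a six-membered ring with one oxygen in it.

The step drawn here, read from left to right, is a [4+2] cycloaddition of an alpha-oxoketene with an alkyne to a 4H-pyran-4-one.

What should such a step cost? The forecaster reasoned that C9 should be strongly electrophilic. The forecaster argued that the alkyne should push no density toward C9 (a mistake, since the alkyne is a pi nucleophile, if a weak one) and that its linear geometry would cost energy on the way to the transition state. It expected a barrier clearly above that of an activated ketene with an alkene. The forecaster concluded that trading a triple bond and the cumulated ketene double bond for two new sigma bonds and a conjugated ring should be strongly favourable.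

Before any number, what exactly is being counted? Unless something else is named, an energy here is an electronic energy at ωB97M-V/def2-TZVP on geometries from B3LYP-D3(BJ)/def2-SVP in the gas phase, and a barrier is counted from the separated molecules. On that footing, the calculation finds a barrier of 20.2 kcal/mol in electronic energy above the separated molecules at ωB97M-V/def2-TZVP//B3LYP-D3(BJ)/def2-SVP in the gas phase. The blind forecast of 22.0 kcal/mol for the barrier in electronic energy above the separated molecules at ωB97M-V/def2-TZVP//B3LYP-D3(BJ)/def2-SVP in the gas phase was 1.8 kcal/mol too high, which counts as a hit.

But is the bare electronic energy the right quantity to quote? Zero-point energy brings a barrier of 21.5 kcal/mol in electronic energy with zero-point energy above the separated molecules at ωB97M-V/def2-TZVP//B3LYP-D3(BJ)/def2-SVP in the gas phase. Enthalpy comes with a barrier of 20.7 kcal/mol in enthalpy above the separated molecules at ωB97M-V/def2-TZVP//B3LYP-D3(BJ)/def2-SVP in the gas phase. Free energy then shows a barrier of 34.5 kcal/mol in free energy (harmonic, 1 atm) above the separated molecules at ωB97M-V/def2-TZVP//B3LYP-D3(BJ)/def2-SVP in the gas phase.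

How much of that depends on the soft vibrations? The treatment of low modes after Grimme gives each vibration an entropy between that of a harmonic oscillator and that of a free rotor, the softer the vibration the closer to the rotor, while zero-point energy and enthalpy stay harmonic. It returns a barrier of 34.2 kcal/mol in free energy (low modes after Grimme, 1 atm) above the separated molecules at ωB97M-V/def2-TZVP//B3LYP-D3(BJ)/def2-SVP in the gas phase. And the standard state? Its change gives a barrier of 32.6 kcal/mol in free energy (harmonic, 1 M) above the separated molecules at ωB97M-V/def2-TZVP//B3LYP-D3(BJ)/def2-SVP in the gas phase. With both choices applied, the saddle point stands at a barrier of 32.3 kcal/mol in free energy (low modes after Grimme, 1 M) above the separated molecules at ωB97M-V/def2-TZVP//B3LYP-D3(BJ)/def2-SVP in the gas phase.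

Does the functional matter on fixed geometries? On the geometries optimised at B3LYP-D3(BJ)/def2-SVP, the saddle point's and those of the minima on both sides, the barrier in electronic energy above the separated molecules in the gas phase comes to 12.6 kcal/mol at B3LYP-D3(BJ)/def2-SVP, 17.6 kcal/mol at B3LYP/6-31G(d), 16.0 kcal/mol at B3LYP-D3(BJ)/def2-TZVP, 21.3 kcal/mol at M06-2X/def2-TZVP and 20.2 kcal/mol at ωB97M-V/def2-TZVP. Seen from the geometry's own level, going from B3LYP-D3(BJ)/def2-SVP to B3LYP-D3(BJ)/def2-TZVP//B3LYP-D3(BJ)/def2-SVP, in electronic energy in the gas phase, raises the barrier, counted from the separated molecules, by 3.4 kcal/mol. In the same way, going from B3LYP-D3(BJ)/def2-SVP to B3LYP/6-31G(d)//B3LYP-D3(BJ)/def2-SVP, in electronic energy in the gas phase, raises the barrier, counted from the separated molecules, by 5.0 kcal/mol. Likewise, going from B3LYP-D3(BJ)/def2-SVP to M06-2X/def2-TZVP//B3LYP-D3(BJ)/def2-SVP, in electronic energy in the gas phase, raises the barrier, counted from the separated molecules, by 8.7 kcal/mol.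

Where does the step lead? The path ends with a -50.0 kcal/mol reaction energy in electronic energy between the minima at the two ends of the path at ωB97M-V/def2-TZVP//B3LYP-D3(BJ)/def2-SVP in the gas phase. The same minima carry a -54.1 kcal/mol reaction energy in electronic energy between the minima at the two ends of the path at B3LYP-D3(BJ)/def2-SVP in the gas phase. The separated molecules show a -56.1 kcal/mol reaction energy in electronic energy between the separate, relaxed molecules of the two sides at ωB97M-V/def2-TZVP//B3LYP-D3(BJ)/def2-SVP in the gas phase. The blind forecast of -55.0 kcal/mol for the reaction energy in electronic energy between the separate, relaxed molecules of the two sides at ωB97M-V/def2-TZVP//B3LYP-D3(BJ)/def2-SVP in the gas phase was 1.1 kcal/mol too high, which counts as a hit.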